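Start with what you can read off the structures, the groups on the atoms that react: `[CH2:4]=[O+:5][O-:9].C1CC1[CH:2]=[CH2:8]>>C1CC1[C@@H:2]1[CH2:4][O:5][O:9][CH2:8]1`. The step drawn here, read from left to right, is a 1,3-dipolar cycloaddition of a carbonyl oxide to an alkene. What sits at the reacting atoms on the left? The carbonyl oxide is a chain of three heavy atoms, C4, O5 and O9, with a positive formal charge on the central O5 and a negative one on the terminal O9. C4 is a methylene end with two hydrogens. In the alkene, C2 carries a cyclopropyl group and one hydrogen, and C8 is a methylene end. And what stands on the right? You have one uncharged molecule with a five-membered ring made of three carbons and two neighbouring oxygens. Which bonds are new? C4-C2 forms, joining the carbon of the carbonyl oxide to the substituted alkene carbon, and O9-C8 forms, joining the terminal oxygen to the methylene end of the alkene. What is gone? One double bond from each molecule: C4-O5 drops to a single bond, and C2-C8 drops to a single bond. C2 is drawn with a stereo mark in the product, but it is not a stereocentre: only the atom labels tell its C4 and C8 branches apart. Throughout this class two molecules become one; the two reaction energies told here are taken between the separate, relaxed molecules of the two sides, as the product side's energy less the reactant side's; energies, geometries and harmonic frequencies alike come from B3LYP-D3(BJ)/def2-SVP, gas phase; free energies are for ideal gases at 298.15 K, each species at 1 atm. In electronic energy the reaction energy is -66.0 kcal/mol, in free energy -48.1 kcal/mol: this step's correction comes to +17.9 kcal/mol. The entropy term alone comes to +13.7 kcal/mol: the product is one molecule where two moved and turned freely, and that motion is now vibration; the remaining +4.2 kcal/mol of the correction comes from zero-point energy and thermal enthalpy. Over all 22,021 computed steps in which two molecules become one, whatever their class, none larger than 28 non-hydrogen atoms, the median correction is +18.1 kcal/mol, four in five from +16.1 kcal/mol to +19.7 kcal/mol; for a similar step of a class not counted here: add 18.1 kcal/mol to its electronic reaction energy; margin 2.0 kcal/mol. That count is mostly of cycloadditions, though, and a whole class of any kind can lie outside its margin, often at about 15 kcal/mol. Counting this class alone, 241 steps give a median correction of +17.9 kcal/mol, four in five between +17.2 kcal/mol and +18.6 kcal/mol; this step's own correction lies inside that range. Knowing the class sharpens the estimate: add 17.9 kcal/mol to the electronic reaction energy of a further step to reach the one in free energy, margin 0.7 kcal/mol, as far as that range reaches from the median; it is the correction's spread that the margin measures: how accurate the reaction energy is at this level is another matter. This step by the coarser rule: -47.9 kcal/mol, against -48.1 kcal/mol from the calculation, a gap of 0.2 kcal/mol, inside that rule's margin of 2.0 kcal/mol. With the class's median, -66.0 kcal/mol plus 17.9 kcal/mol, the estimate for this step, -48.1 kcal/mol, meets the computed value to the tenth; on this step the class's rule is the closer of the two.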